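`CCC[C:6]#[N+:4][S-:3].C[C:1](C)=[CH2:8]>>CCC[C:6]1=[N:4][S:3][C:1](C)(C)[CH2:8]1`

`CCC[C:6]#[N+:4][S-:3].CS[C:1](C)=[CH2:8]>>CCC[C:6]1=[N:4][S:3][C@@:1](C)(SC)[CH2:8]1`

Taken from left to right as drawn, the one reaction is a 1,3-dipolar cycloaddition of a nitrile sulfide to an alkene and so is the other.

One group separates the two drawings: the methyl member has a methyl group on C1 of its alkene where the methylthio member has a methylthio group, joined to C1 through its sulfur. On the left-hand side of each reaction stand two molecules. One is the same nitrile sulfide in both, with a propyl chain on C6, a triple bond from C6 to N4, a positive charge on N4 and a negative charge on S3. The other is the alkene, with a double bond from C1 to its methylene end, C8. On the right-hand side stands one molecule, a five-membered ring of C6, N4, S3, C1 and C8, with no formal charges. It has two bonds that the left-hand side lacks: C6-C8 and S3-C1 are new. No bond breaks outright. C6-N4 is drawn double on the right, and C1-C8 drops to a single bond. The changed group sits on C1 on both sides, directly on an atom whose bonds change: on the left on an alkene carbon, on the right on a ring carbon bonded to S3 and C8.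

Lower means further towards the negative; at 1.0 kcal/mol or less apart, two reaction energies are too close to call; in the solvent model no structure is relaxed again: reactants and products stand as optimised in the gas phase; the level B3LYP-D3(BJ)/def2-SVP and electronic energy are common to the four reaction energies; right-hand side less left-hand side, taken between the separate, relaxed molecules of the two sides: that is either member's reaction energy. In the gas phase, -42.9 kcal/mol is computed as the reaction energy of the methyl member, -44.7 kcal/mol as that of the methylthio member: a difference of 1.8 kcal/mol, and the methylthio member lies lower. In a conductor-like polarizable continuum model of acetonitrile the methyl member shows a reaction energy of -40.5 kcal/mol, the methylthio member one of -41.4 kcal/mol; with a difference of 0.9 kcal/mol no lower member is named. Subtracting the methyl member's reaction energy from the methylthio member's gives the energy of a formal exchange: the methylthio member's reaction forwards, the methyl member's backwards. From the gas phase to the conductor-like model of acetonitrile, +2.4 kcal/mol is the shift of the methyl member's reaction energy and +3.3 kcal/mol that of the methylthio member's; with its sign, the difference is -1.8 kcal/mol before and -0.9 kcal/mol after the change, 0.9 kcal/mol apart. From 621 reactions of this class 1,131 pairs were formed and counted: a reaction energy shifts by 2.7 kcal/mol in the median, a difference by 0.8 kcal/mol (sizes only); eight in ten differences change by 1.6 kcal/mol at most; ranking is possible in the gas phase for 879 pairs: in the conductor-like model of acetonitrile the ranking comes out the same in 811, opposite in 2, too close to call in 66; that count includes this pair. Looking ahead to the next pair of this class, the difference in the gas phase is kept as the estimate in the conductor-like model of acetonitrile, with 1.6 kcal/mol either way covering eight cases out of ten; in 811 of the 879 ranked pairs the lower member stays the same; the 0.8 kcal/mol of a difference compares with 2.7 kcal/mol for a reaction energy on its own: at least double; the counts compare one setting with the other and give no verdict on the continuum model. Held against that rule, this pair's difference changes by 0.9 kcal/mol, within the rule's 1.6 kcal/mol; the methylthio member lies lower in the gas phase, while in the conductor-like model of acetonitrile no lower member can be named.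

How often such an estimate holds was counted on some computed cases of the class; for further cases it may hold less often.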